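`C[N:9]=[N+:6]=[N-:5].C1COC(C[C:2]#[CH:4])O1`

A methyl group sits on N9 of the azide, a hydrogen on C4 of the alkyne, and on C2 a methylene group that leads to the dioxolane ring, in the reaction as drawn: `C[N:9]=[N+:6]=[N-:5].C1COC(C[C:2]#[CH:4])O1>>C[n:9]1[n:6][n:5][cH:4][c:2]1CC1OCCO1`. As drawn, from left to right, this step is a 1,3-dipolar cycloaddition of an azide to an alkyne. The left side holds two molecules. One is methyl azide, a chain of three nitrogen atoms, N9, N6 and N5, drawn with a formal positive charge on N6, a formal negative charge on N5, and double bonds N9-N6 and N6-N5. The other is a terminal alkyne with the triple bond C2-C4; its dioxolane ring holds two oxygen atoms, both bonded to the carbon that carries the methylene group. The right side holds one molecule, a triazole with no formal charges. Two bonds are new there, N9-C2 and N5-C4, and they close a ring of five atoms. No bond is gone outright as drawn: C2-C4, N9-N6 and N6-N5 stand in that ring as bonds of the triazole, where the reactants have a triple bond and two double bonds. In the orientation drawn, the nitrogen bearing the methyl group is bonded to the carbon bearing the methylene group, and the terminal nitrogen N5 to the carbon bearing the hydrogen. The geometries, the harmonic frequencies and the energies all come from one level, B3LYP-D3(BJ)/def2-SVP in the gas phase; a reaction energy here is the product side's energy less the reactant side's, taken between the separate, relaxed molecules of the two sides; the class is one in which two molecules become one. The correction of this step is +5.6 kcal/mol: its reaction energy is -79.3 kcal/mol in electronic energy and -73.7 kcal/mol with zero-point energy. The correction is a change in zero-point energy, the energy that every vibration keeps even at absolute zero: where two molecules join, part of their translation and rotation turns into new vibrations, which add to the product side's zero-point energy. Whatever the class, over 22,029 computed steps in which two molecules become one, the largest with 28 non-hydrogen atoms, +4.5 kcal/mol is the median correction, and from +3.4 kcal/mol to +5.6 kcal/mol lie four in five; so a step of no known class is estimated by its electronic reaction energy plus 4.5 kcal/mol, with 1.1 kcal/mol as the margin. That margin comes from the classes counted, most of them cycloadditions, and holds less often outside them. The 427 steps counted for this class have their median correction at +4.9 kcal/mol, and four in five of the corrections lie between +4.3 kcal/mol and +5.3 kcal/mol; this step lies over that range. Knowing the class sharpens the estimate: add 4.9 kcal/mol to the electronic reaction energy of a further step to reach the one with zero-point energy, margin 0.6 kcal/mol (how far that range reaches from its median); a margin here is on the correction alone, not on the reaction energy's own accuracy. Worked on this step, the rule by the count of molecules gives -74.8 kcal/mol; computed: -73.7 kcal/mol; 1.1 kcal/mol apart, inside the count's margin of 1.1 kcal/mol. With the class's median instead, -79.3 kcal/mol plus 4.9 kcal/mol makes -74.4 kcal/mol, 0.7 kcal/mol away from the computed -73.7 kcal/mol, outside the class's margin of 0.6 kcal/mol; of the two the class's rule lands nearer.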